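On seeing `Fc1ccccc1[C:8]#[N+:2][S-:3].C[C:7]#[C:6]CO>>C[c:7]1[s:3][n:2][c:8](-c2ccccc2F)[c:6]1CO`, the forecaster thought of a short-lived dipole closing a five-membered ring on a plain alkyne. As drawn, from left to right, this step is a 1,3-dipolar cycloaddition of a nitrile sulfide to an alkyne. Partner A is `Fc1ccccc1[C:8]#[N+:2][S-:3]`, which bears N2, S3 and C8, and partner B is `C[C:7]#[C:6]CO`, which bears C6 and C7. Two bonds form, C8-C6 and S3-C7, and N2 ends up in the ring between S3 and C8. C8 carries the fluorophenyl ring, C6 the hydroxymethyl group and C7 the methyl group.

What would someone holding only these drawings ask first? How high the barrier is. The forecaster reasoned that a dipole of this kind would add to an unactivated alkyne without great trouble. The methyl and hydroxymethyl groups were thought to polarise the triple bond weakly, and the forecaster expected no extra electronic help from them. The fluorophenyl ring should stabilise the dipole slightly and should keep the barrier from being very small.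

The next question concerns the two new contacts. The forecaster reasoned that C8-C6 would be the tighter one because it pictured the carbon end of the dipole as small and electrophilic. Sulfur was thought to be large enough to leave S3-C7 the longer contact. The forecaster expected a strongly exothermic closure, and it concluded that the transition state would be early.

Each of these claims needs a number. Is there one saddle point on the way, or several? The path has a single stage, and the saddle point has a single imaginary frequency of 350i cm-1.

Before any height can be named, the convention has to be fixed: barriers are counted from the complex of the two partners; unless something else is named they are given in electronic energy, in the gas phase, at ωB97M-V/def2-TZVP//B3LYP-D3(BJ)/def2-SVP. What lies between the start and the finish of the path? The calculation gives a reaction energy of -81.0 kcal/mol in electronic energy between the minima at the two ends of the path at ωB97M-V/def2-TZVP//B3LYP-D3(BJ)/def2-SVP in the gas phase. And the climb itself? In the calculation, with the saddle point and the minima on both sides kept as optimised at B3LYP-D3(BJ)/def2-SVP, the barrier in electronic energy above the complex of the two partners in the gas phase comes to 16.1 kcal/mol at B3LYP-D3(BJ)/def2-SVP, 15.6 kcal/mol at B3LYP-D3(BJ)/6-31G(d), 16.3 kcal/mol at PBE0-D3(BJ)/def2-TZVP, 20.7 kcal/mol at ωB97X-D/6-311+G(d,p) and 18.5 kcal/mol at ωB97M-V/def2-TZVP. On the height of the step, the blind forecast of 13.0 kcal/mol for the barrier in electronic energy above the complex of the two partners at ωB97M-V/def2-TZVP//B3LYP-D3(BJ)/def2-SVP in the gas phase came out 5.5 kcal/mol too low.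

Which pair of frontier orbitals stands closer? The gap from the HOMO of partner B to the LUMO of partner A at B3LYP-D3(BJ)/def2-SVP, 4.9 eV, is smaller than the gap from the HOMO of partner A to the LUMO of partner B at B3LYP-D3(BJ)/def2-SVP, 6.5 eV. Does charge actually move between the partners? Here by bond order is meant the Wiberg bond order in the IAO basis, by charge the IAO charge, at B3LYP-D3(BJ)/def2-SVP. At the saddle point, partner A has given up 0.03 e of charge at the transition state, and partner B has taken up 0.03 e of charge at the transition state.

What does it cost to bring each partner into its saddle-point shape? The electronic distortion energy of partner A at B3LYP-D3(BJ)/def2-SVP in the gas phase, 14.4 kcal/mol, is larger than that of partner B, 10.5 kcal/mol. Against that stands an electronic interaction energy of -16.7 kcal/mol between the two distorted partners at the transition state at B3LYP-D3(BJ)/def2-SVP in the gas phase.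

Now the distances, starting with the new carbon-carbon bond. The finished ring has C8-C6 at 1.44 Å at the product end of the path, and the optimised saddle point has C8-C6 at 2.31 Å at the transition state. As to this distance, the forecast of 2.25 Å for C8-C6 came out 0.06 Å too short, which counts as a hit. What about the sulfur end? The finished ring has S3-C7 at 1.73 Å at the product end of the path, and the optimised saddle point has S3-C7 at 2.72 Å at the transition state. The forecast of 2.55 Å for S3-C7 came out 0.17 Å too short.

Does the imaginary mode stretch both contacts evenly? Of the stretching of the two forming bonds in the imaginary mode, C8-C6 makes up 74%. Distances alone leave open how much bonding exists at that point, so the bond orders must be checked. The new bonds show a C8-C6 bond order of 0.23 at the transition state and an S3-C7 bond order of 0.22. The two multiple bonds of the partners stand at a C8-N2 bond order of 2.16 and a C6-C7 bond order of 2.52. The two forming bonds have made 19% of their change in bond order on average. For the look of the saddle point, the blind forecast that the transition state would be early holds: this is an early transition state.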